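Notes on one step, for later. What the forecaster had: the two sides of the reaction, the bonds that change, the level, the medium and the question. What it lacked: every number of the calculation. The step as drawn is `CS[C:3](=[S:8])[O:6][C:9](C)(CC#N)[CH3:7]>>CS[C:3]([SH:8])=[O:6].C[C:9](CC#N)=[CH2:7]`. The step drawn here, read from left to right, is a Chugaev elimination.

Reading the structures: in `CS[C:3](=[S:8])[O:6][C:9](C)([CH3:7])CC#N` the carbon C3 carries a sulfur-bound methyl group, a double bond to S8 and a single bond to O6. O6 is bonded to C9, a tertiary carbon that bears a methyl group, a cyanomethyl group and the methyl carbon C7. H7 is one of the hydrogens on C7. On the other side stand `CS[C:3](=[O:6])[SH:8]`, with the former H7 on S8, and the alkene `[CH2:7]=[C:9](C)CC#N`, with C7 and C9 doubly bonded. So H7-S8 forms, while H7-C7 and C9-O6 break. C3-S8 drops to a single bond, O6-C3 rises to a double bond and C7-C9 gains double-bond character. H7, C7, C9, O6, C3 and S8 make up a ring of six atoms at the transition state.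

The forecaster reasoned that positive charge would build on the tertiary C9 as the carbon-oxygen bond stretched. It thought the alkyl groups on C9 would stabilise that charge. It judged that the pull of the cyano group would counteract this slightly, and that the one carbon in between would keep the effect small. It also thought that S8 would be a good acceptor for the hydrogen, and that trading the carbon-sulfur double bond for a carbon-oxygen double bond would help drive the step. From this the forecaster expected a barrier eased by the tertiary centre. It expected the carbon-oxygen bond to be considerably stretched at the saddle point. It expected the hydrogen transfer to lag, with the bond from H7 to C7 only moderately elongated. It concluded that one bond well on and another partly broken would put the transition state in the central region.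

Now the calculation, beginning with the geometry. At the sulfur end the new bond shows H7-S8 measuring 1.83 Å at the transition state, against H7-S8 measuring 1.36 Å at the product end of the path. On the carbon that gives up the hydrogen, the path has H7-C7 measuring 1.10 Å at the reactant end of the path and then H7-C7 measuring 1.23 Å at the transition state. The forecast of 1.35 Å for H7-C7 came out 0.12 Å too long. The oxygen end has C9-O6 measuring 1.46 Å at the reactant end of the path and then C9-O6 measuring 2.20 Å at the transition state. The forecast of 2.05 Å for C9-O6 came out 0.15 Å too short, which counts as a hit. Across the ring the saddle point has an angle H7-C7-C9-O6 of -2° at the transition state.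

A note on terms: by bond order is meant the Wiberg bond order in the IAO basis, by charge the IAO charge, at B3LYP-D3(BJ)/def2-SVP. Of the bonds drawn as forming or breaking, the saddle point has a bond order of 0.31 for H7-S8 at the transition state, a bond order of 0.60 for H7-C7 and a bond order of 0.21 for C9-O6. Elsewhere in the ring stand a bond order of 1.32 for C7-C9, a bond order of 1.54 for O6-C3 and a bond order of 1.28 for C3-S8. For charge, the path has -0.31 e on O6 at the reactant end of the path and then -0.46 e on O6 at the transition state.

Next, how far each bond has travelled. H7-S8 has made 32% of its change in bond order, and H7-C7 has made 37% of its change in bond order. C9-O6 has made 75% of its change in bond order. The three forming and breaking bonds have made 48% of their change in bond order on average. On where the saddle point sits, the blind forecast that the transition state would be central holds: the saddle point is central. The step has a synchronicity of 0.72 at the transition state. The path runs in one stage. In sequence, along the path C9-O6 changes before H7-S8, and along the path H7-C7 and H7-S8 change together.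

Last come the energies. What follows is electronic energy at ωB97M-V/def2-TZVP on geometries from B3LYP-D3(BJ)/def2-SVP in the gas phase, with each barrier counted from the reactant at its lowest located minimum, wherever nothing else is named. The balance of the whole step is a 13.0 kcal/mol reaction energy in electronic energy between the separate, relaxed molecules of the two sides at ωB97M-V/def2-TZVP//B3LYP-D3(BJ)/def2-SVP in the gas phase. For the climb itself, the calculation gives a barrier that comes to 38.9 kcal/mol in electronic energy above the reactant at its lowest located minimum at ωB97M-V/def2-TZVP//B3LYP-D3(BJ)/def2-SVP in the gas phase. The blind forecast of 34.0 kcal/mol for the barrier in electronic energy above the reactant at its lowest located minimum at ωB97M-V/def2-TZVP//B3LYP-D3(BJ)/def2-SVP in the gas phase came out 4.9 kcal/mol too low.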